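`O=[S@@:6]1[CH2:8][C:2](c2cccc(C(F)(F)F)c2)=[CH:9][CH2:7][O:5]1`

Take the ring in front of you. Six atoms make it up: S6, C8, C2, C9, C7 and O5, with O5 joined back to S6. That is one sulfur, one oxygen and four carbons. S6 and O5 are neighbours in the ring, and C8 and C7 are their carbon neighbours. C8 is a methylene carbon between S6 and C2, and C7 is a methylene carbon between C9 and O5. C2 and C9 share the double bond of the ring, C9 carries one hydrogen, and C2 carries the benzene ring, whose trifluoromethyl group stands meta to that link. S6 also carries an oxygen outside the ring.

Now read the whole step from left to right: `O=[S@@:6]1[CH2:8][C:2](c2cccc(C(F)(F)F)c2)=[CH:9][CH2:7][O:5]1>>O=[S:6]=[O:5].FC(F)(F)c1cccc([C:2](=[CH2:8])[CH:9]=[CH2:7])c1`. The step drawn here, read from left to right, is a retro-hetero-Diels-Alder loss of sulfur dioxide from a sultine to a diene.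

On the right you find S6 and O5 in sulfur dioxide, along with the oxygen that S6 carried outside the ring. You also find C8, C2, C9 and C7 as a chain of four carbons, with the benzene ring still on C2. Two bonds must break, C8-S6 and C7-O5. Compare the two sides of the drawing: C8-C2 and C9-C7 rise to double bonds, C2-C9 drops to a single bond, and O5-S6 rises to a double bond. You can read all of this off the drawing.

Two conventions for the numbers come next. Energies are given in electronic energy at B3LYP-D3(BJ)/def2-SVP in the gas phase, unless something else is named, and a barrier is counted from the minimum at the reactant end of the path. The path computed for this step runs through the exo saddle point, though the endo one is lower in energy. Bond orders are Wiberg bond orders in the IAO basis and charges are IAO charges.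

Keep your eye on C8-S6 and C7-O5, where the calculation tells you that at 1% of the stretch of the path in which the bonds change the electronic energy at B3LYP-D3(BJ)/def2-SVP in the gas phase is 3.5 kcal/mol above the minimum at the reactant end of the path, with C8-S6 at 2.00 Å (bond order 0.74), C7-O5 at 1.46 Å (0.90).

Where does the transition state lie? The transition state comes at 40% of the stretch of the path in which the bonds change, and judged by how far the bond changes have come, the transition state is central.

How high does it stand? The calculation gives a barrier of 18.7 kcal/mol in electronic energy above the minimum at the reactant end of the path at B3LYP-D3(BJ)/def2-SVP in the gas phase. Beside it stands a barrier of 23.7 kcal/mol in electronic energy above the minimum at the reactant end of the path at ωB97M-V/def2-TZVP//B3LYP-D3(BJ)/def2-SVP in the gas phase. The path runs in one stage.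

Go on along the path and look at C8-S6 and C7-O5 once more: at 50% of the stretch of the path in which the bonds change the electronic energy at B3LYP-D3(BJ)/def2-SVP in the gas phase is 17.7 kcal/mol above the minimum at the reactant end of the path, with C8-S6 at 2.38 Å (bond order 0.32), C7-O5 at 2.11 Å (0.25). The point at 50% of that stretch is not the path's end: its energy stands 12.1 kcal/mol above the minimum at the product end of the path. The calculation finds a 5.6 kcal/mol reaction energy in electronic energy between the minima at the two ends of the path at B3LYP-D3(BJ)/def2-SVP in the gas phase.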